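The forecaster's first thought, on seeing the two structures, was that a five-membered ring would have to shrink to a three-membered carbocycle. Let us put them on the board. The reactant is `C=[C:7]1C[CH:3]=[C:8](N)[N:4]1O`, the product `C=[C:7]1C[CH:3]1/[C:8](N)=[N:4]/O`. In the reactant C7 bears the exocyclic methylene group and is bonded to the ring nitrogen N4, which bears the hydroxyl group. C8 bears the amino group and is drawn with a double bond to C3. In the product C7 sits in a three-membered ring with C3, and C8 and N4 stand outside that ring. Reading the two drawings side by side, C7-C3 forms and N4-C7 breaks. N4-C8 rises to a double bond, and C8-C3 drops to a single bond. The four reacting atoms make a ring of four at the saddle point.

Now the forecaster's argument. The forecaster pictured C7 handed from N4 to C3 over a fragment of three atoms in a single act. It reasoned that such a shift of a sigma bond is electronically unfavourable for a saturated carbon under thermal conditions, mistakenly treating the alkene carbon C7 as saturated. It also expected a price for building the small ring out of a comfortable one, so the climb should be costly. The forecaster argued, mistakenly, that the methylene group on C7 would weaken the bond to nitrogen and would spread out any positive or radical character at C7; those effects belong to an allylic carbon, and C7 is vinylic. The forecaster thought that the amino group would push electron density toward C3. The forecaster held that the hydroxyl group would steady N4. It reasoned that these helpers, as it saw them, would make the step feasible but could not cancel the cost of the product ring. For the geometry it guessed that the two changing bonds would be equally long, and it expected a central transition state.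

We turn to the calculation, geometry before energy. The saddle point shows lengths of 1.92 Å for C7-C3 and 2.04 Å for N4-C7 at the transition state. A word on terms: by bond order is meant the Wiberg bond order in the IAO basis, by charge the IAO charge, at B3LYP-D3(BJ)/def2-SVP on the data set's geometries. On how far each has come: C7-C3 has made 50% of its change in bond order at the transition state, and N4-C7 has made 64% of its change in bond order. The calculation gives a bond order of 1.42 for N4-C8 and a bond order of 1.24 for C8-C3 for the two bonds that trade their double-bond character. It also gives a synchronicity of 0.88 at the transition state. The charges at the migrating carbon and its two partners come out as a charge of 0.12 e on C7 at the transition state, a charge of -0.18 e on N4 and a charge of -0.25 e on C3.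

How high is the saddle point? Our convention: energies are given in electronic energy at B3LYP-D3/TZVP in the gas phase, unless something else is named, and a barrier is counted from the reactant as the data set optimised it on its own. The energies are the RGD1 data set's own, at B3LYP-D3/TZVP; the set assigned the saddle point to this reaction with a trained classifier and reports no path followed from it at a DFT level; bond orders and charges are ours, at B3LYP-D3(BJ)/def2-SVP on the data set's geometries. The calculation gives a barrier of 65.4 kcal/mol in electronic energy at B3LYP-D3/TZVP in the gas phase (above the reactant as the data set optimised it on its own). For the balance between the two sides it gives a reaction energy of 14.9 kcal/mol in electronic energy at B3LYP-D3/TZVP in the gas phase (between the molecules of the two sides, each as the data set optimised it on its own). For the way back it gives a reverse barrier of 50.5 kcal/mol in electronic energy at B3LYP-D3/TZVP in the gas phase (above the product as the data set optimised it on its own).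

Now we go through the guesses one by one. On the height: the blind forecast of 47.0 kcal/mol for the barrier in electronic energy at B3LYP-D3/TZVP in the gas phase (above the reactant as the data set optimised it on its own) came out 18.4 kcal/mol too low. On the new carbon-carbon bond: the blind forecast of 2.10 Å for C7-C3 at the transition state came out 0.18 Å too long. On the bond to nitrogen: the forecast of 2.10 Å for N4-C7 came out 0.06 Å too long, which counts as a hit. On where the saddle point stands between the two sides: the blind forecast that the transition state would be central holds: this is a central transition state.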